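I start with what is drawn. The reactant is `C[C:6](=[O:4])/[C:7](N)=[C:2](\C)O`. C6 carries a methyl group and the carbonyl oxygen O4. C7, next to it, carries an amino group. C2 carries a methyl group and a hydroxyl group. The chain of reacting atoms runs O4, C6, C7, C2.

The product is `C[C:6]1=[C:7](N)[C@:2](C)(O)[O:4]1`. Here O4 is joined to C2, so a ring of four atoms has closed. C2-O4 forms. C7-C2 drops to a single bond. C7-C6 rises to a double bond. C6-O4 drops to a single bond. No drawn bond is cut. The amino group stays on C7, and the hydroxyl group stays on C2, which now holds two oxygen atoms.

What would one expect from this alone? The forecaster reasoned that a closure in which nothing breaks should run through a single transition state. It pictured O4 and C2 meeting while the double bonds shift. The forecaster judged this direction to be the hard one. It reasoned that a small ring with a double bond inside should be costly, and that giving up a carbonyl group should cost as well. The forecaster argued that the delocalization between the amino group, the hydroxyl group and the carbonyl group would have to be sacrificed on closure. The product was therefore expected to lie above the reactant. The forecaster inferred that the transition state should then look like the product. For the height, the forecaster thought of the opening of such a ring and expected the cost of the closure to come on top of it.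

Now I walk the path. I need conventions before any number. For the energies: unless something else is named, an energy here is an electronic energy at B3LYP-D3(BJ)/def2-SVP in the gas phase, and a barrier is counted from the minimum at the reactant end of the path. For the bonding: the charges are IAO charges and the bond orders are of Wiberg's kind, in the IAO basis.

I watch the gap between O4 and C2 on the way up, and the calculation gives this much: at 25% of the stretch of the path in which the bonds change the electronic energy at B3LYP-D3(BJ)/def2-SVP in the gas phase is 42.8 kcal/mol above the minimum at the reactant end of the path, with C2-O4 at 2.18 Å (bond order 0.25).

Where is the top? The calculation puts a barrier of 44.0 kcal/mol in electronic energy above the minimum at the reactant end of the path at B3LYP-D3(BJ)/def2-SVP in the gas phase on this closure. On the same geometries a second level gives a barrier of 41.6 kcal/mol in electronic energy above the minimum at the reactant end of the path at ωB97M-V/def2-TZVP//B3LYP-D3(BJ)/def2-SVP in the gas phase. On the height, the blind forecast of 42.0 kcal/mol for the barrier in electronic energy above the minimum at the reactant end of the path at B3LYP-D3(BJ)/def2-SVP in the gas phase came out 2.0 kcal/mol too low, which counts as a hit.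

Where on the path does that top sit? By the calculation, the transition state comes at 37% of the stretch of the path in which the bonds change. On the position, the blind forecast that the transition state would be late does not hold: judged by how far the bond changes have come, the transition state is central.

Next I look at the closed ring at the end of the stretch, where the calculation finds that at 100% of the stretch of the path in which the bonds change the electronic energy at B3LYP-D3(BJ)/def2-SVP in the gas phase is 31.5 kcal/mol above the minimum at the reactant end of the path, with C2-O4 at 1.51 Å (bond order 0.81).

One question is left: how is the path shaped between these points? On that, the blind forecast that the path would run in one stage holds: along the path the bonds change in one stage.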